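`CN(C)C(=O)[C:2]1=[CH:8][CH2:6][CH:1]=[C:4](C)[CH2:5]1`

Three bonds have to be made or broken here, H6-H5, H6-C6 and C5-H5, and you find them in the reaction as drawn: `CN(C)C(=O)[C:2]1=[CH:8][CH2:6][CH:1]=[C:4](C)[CH2:5]1>>CN(C)C(=O)[c:2]1[cH:8][cH:6][cH:1][c:4](C)[cH:5]1.[H][H]`. The step drawn here, read from left to right, is a loss of dihydrogen from a cyclohexa-1,4-diene to an arene.

What stands on the left? A six-membered carbon ring with two double bonds, C2-C8 and C1-C4. C2 carries the dimethylamide group, joined through its carbonyl carbon, and C4 carries a methyl group, while C8 and C1 each hold one hydrogen. Where are the reacting atoms? They are the two methylene carbons of the ring: C6 holds H6 and one unnamed hydrogen, and C5 holds H5 and one unnamed hydrogen. C6 lies between C8 and C1, and C5 lies between C2 and C4.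

And on the right? You have two molecules: a benzene ring with its amide group and methyl group on C2 and C4, and dihydrogen. H6-H5 is the new bond, and H6-C6 and C5-H5 are gone, which leaves one hydrogen each on C6 and C5. C6-C1, C6-C8, C4-C5 and C5-C2 gain double-bond character, and C1-C4 and C2-C8 cease to be plain double bonds.

Each reaction energy is taken between the separate, relaxed molecules of the two sides; one set of geometries, optimised at B3LYP-D3(BJ)/def2-SVP, serves both levels; the energies are electronic, in the gas phase. For this step the calculation gives a reaction energy of -0.6 kcal/mol at B3LYP/def2-SVP and of 0.7 kcal/mol at B3LYP-D3(BJ)/def2-SVP; the shift is +1.3 kcal/mol; so the reaction energy changes sign with the level. Among the 117 steps counted for this class, the shift has its median at +1.3 kcal/mol; +1.2 kcal/mol to +1.9 kcal/mol holds eight of ten; this step is among those counted and lies inside that span. For a further step in this class, its reaction energy at B3LYP/def2-SVP plus 1.3 kcal/mol stands for the one at B3LYP-D3(BJ)/def2-SVP; the margin is 0.6 kcal/mol, as far as that span reaches from the median; what the margin covers is the shift's spread among the counted steps, not the error of either level. On this step -0.6 kcal/mol plus 1.3 kcal/mol gives 0.7 kcal/mol, which is the value computed at B3LYP-D3(BJ)/def2-SVP to the tenth.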